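I start with the drawn reaction: `CCC(=O)[c:2]1[cH:10][cH:5][c:3]([O:4][CH2:1][CH:7]=[CH2:12])[cH:9][cH:13]1>>CCC(=O)[C:2]1=[CH:10][C@H:5]([CH2:12][CH:7]=[CH2:1])[C:3](=[O:4])[CH:9]=[CH:13]1`.

On the left, C3 of the ring carries O4, and O4 carries the allyl chain C1, C7, C12. C2 sits opposite C3 in the ring and carries the propanoyl group. C5, next to C3, carries a hydrogen. On the right, C5 holds both that hydrogen and C12. C5-C12 forms. O4-C1 breaks. C3-O4 rises to a double bond. C1-C7 rises to a double bond, and C7-C12 drops to a single bond. As drawn, from left to right, this step is a Claisen-type [3,3]-sigmatropic rearrangement of an allyl vinyl or allyl aryl ether, sulfide or amine.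

The geometries come from B3LYP-D3(BJ)/def2-SVP, in the gas phase. I take the saddle point and the minima on both sides as optimised there. At the saddle point, the calculation has six of the labelled atoms in a ring, in a chair shape. Every other level is a single point on those structures.

Three things are open. How high is the barrier at the level of the geometry? What do the other levels give for this same saddle point? By how much does each differ from the level of the geometry?

What follows is electronic energy at B3LYP-D3(BJ)/def2-SVP in the gas phase, with each barrier counted from the reactant at its lowest located minimum, wherever nothing else is named. I begin with a barrier of 35.4 kcal/mol in electronic energy above the reactant at its lowest located minimum at B3LYP-D3(BJ)/def2-SVP in the gas phase. The first single point brings a barrier of 36.7 kcal/mol in electronic energy above the reactant at its lowest located minimum at B3LYP/6-31G(d)//B3LYP-D3(BJ)/def2-SVP in the gas phase. The second brings a barrier of 39.6 kcal/mol in electronic energy above the reactant at its lowest located minimum at ωB97X-D/6-311+G(d,p)//B3LYP-D3(BJ)/def2-SVP in the gas phase. The third returns a barrier of 41.2 kcal/mol in electronic energy above the reactant at its lowest located minimum at ωB97X-D/def2-TZVP//B3LYP-D3(BJ)/def2-SVP in the gas phase. The fourth returns a barrier of 41.2 kcal/mol in electronic energy above the reactant at its lowest located minimum at ωB97M-V/def2-TZVP//B3LYP-D3(BJ)/def2-SVP in the gas phase.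

Now the product end of the path, in the same order. I note a 13.2 kcal/mol reaction energy in electronic energy between the reactant and the product, each at its lowest located minimum at B3LYP-D3(BJ)/def2-SVP in the gas phase. Next stands a 13.7 kcal/mol reaction energy in electronic energy between the reactant and the product, each at its lowest located minimum at B3LYP/6-31G(d)//B3LYP-D3(BJ)/def2-SVP in the gas phase. Then comes a 9.6 kcal/mol reaction energy in electronic energy between the reactant and the product, each at its lowest located minimum at ωB97X-D/6-311+G(d,p)//B3LYP-D3(BJ)/def2-SVP in the gas phase. After that comes an 11.3 kcal/mol reaction energy in electronic energy between the reactant and the product, each at its lowest located minimum at ωB97X-D/def2-TZVP//B3LYP-D3(BJ)/def2-SVP in the gas phase. I finish this list with an 11.5 kcal/mol reaction energy in electronic energy between the reactant and the product, each at its lowest located minimum at ωB97M-V/def2-TZVP//B3LYP-D3(BJ)/def2-SVP in the gas phase.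

Now I go back to the barrier and take each single point against the level of the geometry. For the first, in electronic energy in the gas phase, the change from B3LYP-D3(BJ)/def2-SVP to B3LYP/6-31G(d)//B3LYP-D3(BJ)/def2-SVP raises the barrier, counted from the reactant at its lowest located minimum, by 1.3 kcal/mol. For the second, in electronic energy in the gas phase, the change from B3LYP-D3(BJ)/def2-SVP to ωB97X-D/6-311+G(d,p)//B3LYP-D3(BJ)/def2-SVP raises the barrier, counted from the reactant at its lowest located minimum, by 4.2 kcal/mol. For the third, in electronic energy in the gas phase, the change from B3LYP-D3(BJ)/def2-SVP to ωB97X-D/def2-TZVP//B3LYP-D3(BJ)/def2-SVP raises the barrier, counted from the reactant at its lowest located minimum, by 5.8 kcal/mol. For the fourth, in electronic energy in the gas phase, the change from B3LYP-D3(BJ)/def2-SVP to ωB97M-V/def2-TZVP//B3LYP-D3(BJ)/def2-SVP raises the barrier, counted from the reactant at its lowest located minimum, by 5.8 kcal/mol.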